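`O=[N+]([O-])c1ccc([C:1]#[N+:8][O-:3])cc1.CC/[CH:4]=[CH:9]/C=O>>CC[C@@H:4]1[O:3][N:8]=[C:1](c2ccc([N+](=O)[O-])cc2)[C@H:9]1C=O`

`Fc1ccc([C:1]#[N+:8][O-:3])cc1.CC/[CH:4]=[CH:9]/C=O>>CC[C@@H:4]1[O:3][N:8]=[C:1](c2ccc(F)cc2)[C@H:9]1C=O`

The pair shown is made of two reactions of a single class: each time, from left to right as drawn, a 1,3-dipolar cycloaddition of a nitrile oxide to an alkene.

The 4-nitrophenyl member and the 4-fluorophenyl member differ in a single group: the aryl group on C1 carries a nitro group in the 4-nitrophenyl member and a fluorine atom in the 4-fluorophenyl member. On the left-hand side of each reaction stand two separate molecules. One is the nitrile oxide, with the chain C1, N8, O3, a triple bond C1-N8, a positive formal charge on N8 and a negative formal charge on O3. The other, the same molecule in both reactions, is an alkene with a double bond C9-C4, an ethyl group on C4 and an aldehyde group on C9. On the right-hand side stands one molecule, built on a five-membered ring of C1, N8, O3, C4 and C9, with no formal charge on N8 or O3. Two bonds are new on that side, the single bonds C1-C9 and O3-C4. No bond is gone outright: C1-N8 drops to a double bond, and C9-C4 drops to a single bond. The changed group stands on C1 on both sides, an atom whose bonds change. Within it, the nitro group or the fluorine atom is attached to the ring carbon para to the one bonded to C1; that position lies further off, neither on an atom whose bonds change nor next to one.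

Reactants and products keep the structures optimised at B3LYP-D3(BJ)/def2-SVP, where their harmonic frequencies are computed as well; only the kind of energy changes; level and medium stay B3LYP-D3(BJ)/def2-SVP and the gas phase; lower means more negative or less positive, and a lower member is named only where the two differ by more than 1.0 kcal/mol; either member's reaction energy is a difference between the separate, relaxed molecules of the two sides: right-hand side less left-hand side; the conditions behind a free energy are an ideal gas at 1 atm for each molecule, and 298.15 K; both reactions join two molecules into one; the entropy lost with the free motion of two molecules enters only the free energy, with a plus sign.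

The 4-nitrophenyl member's reaction energy in electronic energy amounts to -40.5 kcal/mol, the 4-fluorophenyl member's to -40.0 kcal/mol; with a difference of 0.5 kcal/mol no lower member is named.

The 4-nitrophenyl member has a reaction energy of -24.2 kcal/mol in free energy, the 4-fluorophenyl member one of -23.0 kcal/mol: a difference of 1.2 kcal/mol, and the 4-nitrophenyl member lies lower.

The difference, the 4-fluorophenyl member's reaction energy less the 4-nitrophenyl member's, is itself a reaction energy: that of a formal exchange, the 4-fluorophenyl member's reaction run forwards and the 4-nitrophenyl member's run backwards.

From electronic energy to free energy, +16.3 kcal/mol is the shift of the 4-nitrophenyl member's reaction energy and +17.0 kcal/mol that of the 4-fluorophenyl member's; that takes the difference from +0.5 kcal/mol to +1.2 kcal/mol: a change of 0.7 kcal/mol.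

For 865 counted pairs from 961 reactions of the class, signs aside, the median is 17.2 kcal/mol for a reaction energy's shift and 0.5 kcal/mol for a difference's change, and 1.0 kcal/mol bounds the change in eight pairs out of ten; a lower member is named in electronic energy in 624 pairs; in free energy that member stays lower in 553, gives way in none, and the call is too close in 71; this pair is one of the pairs counted for the class.

If a pair is a new one of this class, carry the difference in electronic energy over unchanged; eight times out of ten the difference in free energy lies within 1.0 kcal/mol of that; of the 624 ranked pairs the ranking survives in 553; for a single reaction energy the median shift is 17.2 kcal/mol: at least twice a difference's 0.5 kcal/mol; the accuracy of the harmonic treatment is not what these counts test.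

The rule, applied to this pair, misses by 0.7 kcal/mol, within the 1.0 kcal/mol allowed; and a ranking is possible in free energy (the 4-nitrophenyl member lower) but not in electronic energy.

How often such an estimate holds was counted on some computed cases of the class; for further cases it may hold less often.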